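Look at the formamide `O=CNC1CC1` with me. The forecaster thought at once of a four-centre loss of molecular hydrogen. What has to happen? You can read it off the drawing `O=[CH:6][NH:3]C1CC1>>[H][H].O=[C:6]=[N:3]C1CC1`. The formyl hydrogen H6 sits on C6 and the amide hydrogen H3 sits on N3. C6-H6 breaks, N3-H3 breaks, and H6-H3 forms. The products are `[H][H]` and `O=[C:6]=[N:3]C1CC1`, in which C6-N3 rises to a double bond. The reacting atoms H6, C6, N3 and H3 make up a ring of four atoms at the transition state.

How did the forecaster get from there to a barrier? The forecaster reasoned that no helper atom carries either hydrogen. It reasoned that the two hydrogens would have to meet across the carbon-nitrogen bond with poor orbital overlap. One hydrogen was expected to leave carbon with hydride character, and the other was expected to leave nitrogen with proton character. The forecaster judged such an elimination to be intrinsically costly. The cyclopropyl group on nitrogen was expected to act as an ordinary alkyl group, and it should take only a small amount off the cost.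

And the geometry? The forecaster thought the break at carbon was the hard one, so that bond should be stretched well past its normal length at the saddle point. The new bond between the two hydrogens was expected to be close to its final length already. The forecaster concluded from both points that the transition state would be late.

Now to the calculation, geometry ahead of energy. In the optimised reactant you find C6-H6 measuring 1.12 Å at the reactant end of the path. At the saddle point the same bond appears as C6-H6 measuring 1.53 Å at the transition state. The forecast of 1.50 Å for C6-H6 was 0.03 Å too short, which counts as a hit. What about the two hydrogens? The saddle point has H6-H3 measuring 1.00 Å, and in the product you find H6-H3 measuring 0.76 Å at the product end of the path. On that distance, the blind forecast of 0.98 Å for H6-H3 at the transition state was 0.02 Å too short, which counts as a hit.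

How high is the climb? A word on conventions: barriers are counted from the minimum at the reactant end of the path; unless something else is named they are given in electronic energy, in the gas phase, at ωB97M-V/def2-TZVP//B3LYP-D3(BJ)/def2-SVP. The computed path has a barrier in electronic energy above the minimum at the reactant end of the path at ωB97M-V/def2-TZVP//B3LYP-D3(BJ)/def2-SVP in the gas phase that comes to 84.1 kcal/mol. The blind forecast of 77.0 kcal/mol for the barrier in electronic energy above the minimum at the reactant end of the path at ωB97M-V/def2-TZVP//B3LYP-D3(BJ)/def2-SVP in the gas phase was 7.1 kcal/mol too low.

How far along are the bonds at the top? You need one more convention here: the charges are IAO charges and the bond orders are of Wiberg's kind, in the IAO basis, at B3LYP-D3(BJ)/def2-SVP. For the hydrogen pair, H6-H3 has covered 36% of the way to its product bond order at the transition state. For the bond at carbon, C6-H6 has covered 60% of the way to its product bond order, and for the one at nitrogen, N3-H3 has covered 63% of the way to its product bond order. Across the set, on average the three forming and breaking bonds stand at 53% of their change in bond order. As for where the saddle point lies, the blind forecast that the transition state would be late does not hold: the saddle point is central.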